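`CC(=O)OC[N+:9]([BH-:5](C)C)=[CH2:4]>>CC(=O)OC[N:9]([B:5](C)C)[CH3:4]`

`C[BH-:5](C)[N+:9](c1cccc(F)c1)=[CH2:4]>>C[B:5](C)[N:9](c1cccc(F)c1)[CH3:4]`

One class holds both reactions shown: taken from left to right as drawn, either one is a hydride shift from boron to carbon in the Lewis adduct of a borane and an imine.

Both the acetoxymethyl member and the 3-fluorophenyl member contain a boron atom, B5, with two methyl groups, bonded to nitrogen N9, and N9 is also bonded to carbon C4. The left-hand side of each reaction is one molecule with a formal positive charge on N9 and a formal negative charge on B5. There, C4 is a methylene end joined to N9 by a double bond, and H5 is bonded to B5. The right-hand side of each reaction is one neutral molecule, in which C4 is a methyl carbon on N9. In both members, the right-hand side has the bond H5-C4, which the left-hand side lacks, the bond B5-H5 is gone, and C4-N9 drops to a single bond. The one group that differs stands directly on N9, an atom whose bonds change, on both sides of each reaction. In the acetoxymethyl member, a methylene carbon joins it to N9, and that carbon carries the oxygen of an acetate ester. In the 3-fluorophenyl member, a ring carbon joins it to N9, and fluorine stands at the meta position of the benzene ring.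

Right-hand side less left-hand side, taken between the reactant and the product, each at its lowest located minimum: that is either member's reaction energy; the reaction energies compared come from the single level B3LYP-D3(BJ)/def2-SVP, for the gas phase; lower means further towards the negative; at 1.0 kcal/mol or less apart, two reaction energies are too close to call; the four numbers rest on the structures optimised at B3LYP-D3(BJ)/def2-SVP, on which the harmonic frequencies are computed at the same level; free energy is meant at 298.15 K, with each molecule as an ideal gas at 1 atm. The acetoxymethyl member's reaction energy in electronic energy amounts to -39.8 kcal/mol, the 3-fluorophenyl member's to -38.0 kcal/mol: the acetoxymethyl member is lower in reaction energy by 1.8 kcal/mol. In free energy the acetoxymethyl member shows a reaction energy of -38.1 kcal/mol, the 3-fluorophenyl member one of -37.4 kcal/mol: a difference of 0.7 kcal/mol, too close to call. The 3-fluorophenyl member's reaction energy less the acetoxymethyl member's equals the energy of an exchange on paper, in which the 3-fluorophenyl member's reaction runs forwards and the acetoxymethyl member's backwards. From electronic energy to free energy, +1.7 kcal/mol is the shift of the acetoxymethyl member's reaction energy and +0.6 kcal/mol that of the 3-fluorophenyl member's; the difference between the two changes by 1.1 kcal/mol, from +1.8 kcal/mol to +0.7 kcal/mol. For this class the count runs over 115 pairs, which draw on 80 reactions: a pair's difference changes by a median of 0.6 kcal/mol, against 2.0 kcal/mol for a reaction energy alone, both as sizes; in eight pairs out of ten the change is 1.2 kcal/mol or less; ranking is possible in electronic energy for 79 pairs: in free energy the ranking comes out the same in 63, opposite in none, too close to call in 16; that count includes this pair. For one more pair from the class, estimate the difference in free energy by the one in electronic energy; eight times out of ten the two lie within 1.2 kcal/mol; the lower member stays the lower in 63 of 79 pairs that can be ranked; one reaction energy alone shifts by 2.0 kcal/mol in the median, at least double the 0.6 kcal/mol of a difference; the accuracy of the harmonic treatment is not what these counts test. Held against that rule, this pair's difference changes by 1.1 kcal/mol, within the rule's 1.2 kcal/mol; the acetoxymethyl member lies lower in electronic energy, while in free energy no lower member can be named.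

How often such an estimate holds was counted on some computed cases of the class; for further cases it may hold less often.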